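`Clc1ccc([CH:2]=[N+:9]=[N-:5])cc1.C[C:7]1=[CH:4]C1`

The ring of atoms in which the bonds change has five members at the saddle point, C2, N9, N5, C7 and C4, and the reaction as drawn places them: `Clc1ccc([CH:2]=[N+:9]=[N-:5])cc1.C[C:7]1=[CH:4]C1>>C[C@:7]12C[C@H:4]1[C@@H:2](c1ccc(Cl)cc1)[N:9]=[N:5]2`. As drawn, from left to right, this step is a 1,3-dipolar cycloaddition of a diazo compound to an alkene. The left-hand molecule is the diazo compound. Its carbon C2 bears one hydrogen and a benzene ring, on which a chlorine atom stands para to C2. C2 carries a double bond to N9, and N9 carries a double bond to the terminal nitrogen N5. N9 is drawn with a formal positive charge and N5 with a formal negative charge, and the molecule is neutral as a whole. The right-hand molecule is a cyclopropene, whose three ring carbons are C7, C4 and an unlabelled methylene carbon. C7 bears a methyl group, C4 bears one hydrogen, and the ring double bond joins C7 to C4. Two bonds form between the molecules. C2-C4 joins the diazo carbon to the alkene carbon that bears hydrogen, and N5-C7 joins the terminal nitrogen to the alkene carbon that bears the methyl group. C2-N9 drops to a single bond, and C4-C7 drops to a single bond. The two nitrogen atoms are drawn with a double bond on both sides of the arrow, and their formal charges are absent from the product. The product holds a new ring through C2, N9, N5, C7 and C4, fused to the three-membered carbon ring. C2 now bears hydrogen, the chlorinated benzene ring, N9 and C4; C7 bears the methyl group, N5, C4 and the methylene carbon; C4 bears hydrogen, C2, C7 and the methylene carbon. The drawing fixes the configuration at C2, C4 and C7. In this class two molecules meet at the saddle point; level, geometries and harmonic frequencies: B3LYP-D3(BJ)/def2-SVP, gas phase; both barriers count from the separated molecules. The energy that vibrations keep at absolute zero, the zero-point energy, differs between starting point and saddle point: that difference is added. This reaction's barrier: 7.8 kcal/mol in electronic energy, 8.9 kcal/mol with zero-point energy; the correction is +1.1 kcal/mol. Four in five of 641 counted reactions of the class show a correction from +1.2 kcal/mol to +2.0 kcal/mol, median +1.6 kcal/mol. Adding 1.6 kcal/mol to the electronic barrier of each of these reactions gave the one with zero-point energy to within 0.4 kcal/mol in at least four cases in five: the margin to keep. Here: 9.4 kcal/mol by the sum, 8.9 kcal/mol by the calculation: 0.5 kcal/mol apart, outside the margin.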